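Which bonds change in the step `C1C[C:3]([CH3:5])=[C:1]([C:7](C2OCCO2)=[O:6])C1>>C1C[C:3](=[CH2:5])/[C:1](=[C:7](/C2OCCO2)[OH:6])C1`, and what barrier does the calculation give for it?

The bond H5-O6 has to form and the bond H5-C5 has to break. As drawn, from left to right, this step is a [1,5] sigmatropic shift of hydrogen from a methyl group, cis to the carbonyl group, to the oxygen of an enone or enal, giving a dienol. The reactant `[CH3:5][C:3]1=[C:1]([C:7](=[O:6])C2OCCO2)CCC1` is a cyclopentene: a five-membered carbocycle whose one double bond, C3-C1, joins two carbons that bear no hydrogen. C3 carries the methyl carbon C5, which holds H5 and two further hydrogens. C1 carries the carbonyl carbon C7, whose oxygen is O6, and C7 also bears a dioxolane ring, joined through the ring carbon that stands between its two oxygens. Counted along the chain C5, C3, C1, C7, O6, the two ends of the shift are C5 and O6. Along that chain, C5-C3 rises to a double bond, C3-C1 drops to a single bond, C1-C7 rises to a double bond and C7-O6 drops to a single bond. In the product `[CH2:5]=[C:3]1CCC/[C:1]1=[C:7](/[OH:6])C1OCCO1`, C5 is a terminal methylene carbon with two hydrogens, O6 is a hydroxyl oxygen bearing the former H5, and both new double bonds lie outside the five-membered ring, which now has none.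

Measured from the reactant at its lowest located minimum, the two barriers share one level, B3LYP-D3(BJ)/def2-SVP, which also gave geometries and harmonic frequencies; the gas counts as ideal, 1 atm, 298.15 K; in this class one molecule passes through the saddle point. To reach a free energy of activation the electronic barrier is corrected for zero-point energy, for thermal enthalpy and, through minus the temperature times its change, for entropy. This step's barrier is 29.5 kcal/mol in electronic energy and 27.4 kcal/mol in free energy: a correction of -2.1 kcal/mol. 225 steps counted for the class: a median correction of -1.6 kcal/mol, four in five between -2.0 kcal/mol and -1.2 kcal/mol; this step's correction lies under that range. With only the electronic barrier of a further step in hand: take off 1.6 kcal/mol, keep 0.4 kcal/mol as margin; at least four of five counted steps lay inside. Here: 29.5 kcal/mol less 1.6 kcal/mol leaves 27.9 kcal/mol, against 27.4 kcal/mol computed: 0.5 kcal/mol apart, outside the margin.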